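Both paths start from one molecule, `[SiH3][C@H]1C=CC=C1c1ccoc1`, and both do one thing to it: the silyl group leaves the ring carbon it stands on and lands on another ring carbon. The ring that carries this group has five carbons, and a furan ring hangs off one of them. With labels on the reacting atoms, the molecule is drawn `c1cc([C:5]2=[CH:4][CH:9]=[CH:3][C@@H:6]2[SiH3:7])co1`. The silyl silicon, Si7, stands on C6, the one saturated carbon of the ring. C6 is bonded to C5 and to C3. C5 carries the furan ring and a double bond to C4, and C3 carries a hydrogen and a double bond to C9. Si7-C6 breaks on both paths. The fork is the landing site: C5 or C3.

Path 2 goes to C5, as drawn in `c1cc([C:5]2=[CH:4][CH:9]=[CH:3][C@@H:6]2[SiH3:7])co1>>c1cc([C@:5]2([SiH3:7])[CH:6]=[CH:3][CH:9]=[CH:4]2)co1`. Here Si7-C5 forms. C6-C3 rises to a double bond, C4-C9 rises to a double bond, C5-C4 drops to a single bond and C9-C3 drops to a single bond. The product, `[SiH3:7][C:5]1(c2ccoc2)[CH:6]=[CH:3][CH:9]=[CH:4]1`, has the silyl group and the furan ring on the same carbon, C5.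

Path 1 goes to C3, as drawn in `c1cc([C:5]2=[CH:4][CH:9]=[CH:3][C@@H:6]2[SiH3:7])co1>>c1cc([C:5]2=[CH:6][C@@H:3]([SiH3:7])[CH:9]=[CH:4]2)co1`. Here Si7-C3 forms. C6-C5 rises to a double bond, C9-C4 rises to a double bond, C3-C9 drops to a single bond and C4-C5 drops to a single bond. The product, `[SiH3:7][C@H:3]1[CH:9]=[CH:4][C:5](c2ccoc2)=[CH:6]1`, keeps the furan ring on a doubly bonded carbon, C5, while C3 carries the silyl group and a hydrogen.

So one starting material can give two different products, and a synthetic chemist has a short list of questions. How far has the new bond to silicon come at each transition state? How high is each barrier? Which barrier is the lower, and by how much? And where does each product lie in energy against the starting molecule?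

Start with the bonds. Bond orders are Wiberg bond orders in the IAO basis, at B3LYP-D3(BJ)/def2-SVP. Take the furan-bearing carbon as the landing site: Si7-C5 has made 52% of its change in bond order at the transition state of path 2. Now take the hydrogen-bearing carbon: Si7-C3 has made 52% of its change in bond order at the transition state of path 1. The transition state is central in both paths.

Next come the heights of the two saddle points. Unless something else is named, an energy here is an electronic energy at ωB97M-V/def2-TZVP on geometries from B3LYP-D3(BJ)/def2-SVP in the gas phase and a barrier is counted from the reactant at its lowest located minimum. Setting the two routes against each other, going from path 1 to path 2 raises the barrier in electronic energy above the reactant at its lowest located minimum at ωB97M-V/def2-TZVP//B3LYP-D3(BJ)/def2-SVP in the gas phase by 1.8 kcal/mol, from 13.8 kcal/mol to 15.6 kcal/mol. Path 1 is favoured over path 2, of the paths computed.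

How do the two transition states compare in the way the bonds move? The two paths are about the same in the mean share of their change in bond order that the two forming and breaking bonds have made, the share of its change in bond order that Si7-C6 has made and the synchronicity, all at the transition state. The difference that the drawings do show is the landing site: on path 2 the silicon arrives at the carbon with the furan ring, and on path 1 at a carbon with a hydrogen.

What about the two products? One has a carbon with both groups on it, and the other has the two groups on separate ring carbons. The reaction energy in electronic energy between the reactant and the product, each at its lowest located minimum at ωB97M-V/def2-TZVP//B3LYP-D3(BJ)/def2-SVP in the gas phase on path 1, 0.8 kcal/mol, is lower than that on path 2, 5.4 kcal/mol.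

A second reading of the two barriers comes from the method that produced the geometries: the barrier in electronic energy above the reactant at its lowest located minimum at B3LYP-D3(BJ)/def2-SVP in the gas phase on path 1, 15.6 kcal/mol, is lower than that on path 2, 18.1 kcal/mol.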